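`C1CCC(/[CH:8]=[CH:1]\[CH2:4][O:7][C:5]#[N:6])C1>>C1CCC([C@@H:8]([N:6]=[C:5]=[O:7])[CH:1]=[CH2:4])C1`

`COc1ccc(/[CH:8]=[CH:1]\[CH2:4][O:7][C:5]#[N:6])cc1>>COc1ccc([C@@H:8]([CH:1]=[CH2:4])[N:6]=[C:5]=[O:7])cc1`

As drawn, from left to right, either reaction is a [3,3]-sigmatropic rearrangement of an allylic cyanate or thiocyanate to an isocyanate or isothiocyanate.

The cyclopentyl member and the 4-methoxyphenyl member share one reacting chain: C8 and C1 are joined by a double bond, C1 carries the methylene carbon C4, and C4 is bound through O7 to C5, the carbon of the cyano group, whose nitrogen is N6. In both, the new bond N6-C8 forms and the bond O7-C4 breaks, and the reacting atoms form a ring of six atoms at the transition state. The bond C1-C8 drops to a single bond, while C4-C1 and C5-O7 each rise to a double bond. N6-C5 is drawn triple in the reactant and double in the product. The one group that differs stands on C8, an atom that gains a bond in the reaction. In the cyclopentyl member it is a saturated five-membered carbon ring, bound to C8 through one ring carbon. In the 4-methoxyphenyl member it is a benzene ring, bound to C8 through one ring carbon and bearing a methoxy group on the ring carbon opposite. The products are allylic isocyanates, in which C8 carries a hydrogen, the varied group, N6 of the isocyanate group and C1 of a vinyl group that ends in C4.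

Both kinds of energy rest on the geometries computed at B3LYP-D3(BJ)/def2-SVP, and the harmonic frequencies are computed there too; no lower barrier is named where the two lie within 1.0 kcal/mol; the level B3LYP-D3(BJ)/def2-SVP and the gas phase apply to every barrier here; the two barriers have the same kind of zero: the reactant at its lowest located minimum; a free energy here means 298.15 K and an ideal gas at 1 atm for every molecule. The cyclopentyl member comes to a barrier of 15.0 kcal/mol in electronic energy, the 4-methoxyphenyl member to one of 13.6 kcal/mol, a gap of 1.4 kcal/mol with the 4-methoxyphenyl member as the lower. In free energy the barrier is 15.3 kcal/mol for the cyclopentyl member and 12.9 kcal/mol for the 4-methoxyphenyl member; the gap is 2.4 kcal/mol, and the lower barrier is the 4-methoxyphenyl member's. The change from electronic energy to free energy moves the cyclopentyl member's barrier by +0.3 kcal/mol and the 4-methoxyphenyl member's by -0.7 kcal/mol; with its sign, as the 4-methoxyphenyl member's barrier less the cyclopentyl member's, the gap reads -1.4 kcal/mol and then -2.4 kcal/mol: a move of 1.0 kcal/mol. Over 206 counted pairs, made of 148 reactions of this class, a barrier's move has a median size of 0.6 kcal/mol, a gap's move one of 0.4 kcal/mol, and eight of ten gaps move by no more than 1.1 kcal/mol; the order that is called in electronic energy, in 141 pairs, stands in free energy in 125, is turned round in none and is too close to call in 16; this pair is among those counted. Should a further pair of this class come up, the gap in free energy is usually found within 1.1 kcal/mol of the gap in electronic energy; against a gap's 0.4 kcal/mol, a barrier's own median move is 0.6 kcal/mol: more, but not twice as much; none of these numbers says how accurate the harmonic treatment is. The gap of this pair moves by 1.0 kcal/mol, which lies within the 1.1 kcal/mol that covers eight cases of ten; the order of the two holds, with the 4-methoxyphenyl member the lower in electronic energy as in free energy.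

How often such an estimate holds was counted on some computed cases of the class; for further cases it may hold less often.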